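`[CH2:2]=[S+:7][O-:3].C[C:9]#[C:4]c1cccc(C#N)c1`

The question asks where the transition state lies on the path from the sulfine and the alkyne to the ring, and in what order the two new bonds form.

Two bonds have to be made, C2-C9 and O3-C4, in `[CH2:2]=[S+:7][O-:3].C[C:9]#[C:4]c1cccc(C#N)c1>>C[C:9]1=[C:4](c2cccc(C#N)c2)[O:3][S:7][CH2:2]1`. C2-S7 drops to a single bond, and C9-C4, a triple bond on the left, is drawn as a double bond on the right. The step drawn here, read from left to right, is a 1,3-dipolar cycloaddition of a sulfine (a thiocarbonyl oxide) to an alkyne.

In the sulfine `[CH2:2]=[S+:7][O-:3]`, C2 is the methylene end, S7 is the middle atom with the formal positive charge, and O3 carries the formal negative charge. In the alkyne `C[C:9]#[C:4]c1cccc(C#N)c1`, C9 bears the methyl group and C4 bears the aryl ring with its cyano group. The methylene end therefore joins the carbon with the methyl group, and the oxygen joins the carbon with the aryl ring. S7 stays bonded to both C2 and O3 on both sides of the drawing, and every atom of the two partners remains in the product. The product `CC1=C(c2cccc(C#N)c2)OSC1` holds a five-membered ring in which sulfur and oxygen are neighbours. Its double bond carries the methyl group on one carbon and the aryl ring on the other.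

The level is B3LYP-D3(BJ)/def2-SVP in the gas phase and the energies are given in electronic energy, unless something else is named; a barrier is counted from the complex of the two partners. By bond order is meant the Wiberg bond order in the IAO basis.

Where does the transition state lie? The transition state lies at 27% of the stretch of the path in which the bonds change. Judged by how far the bond changes have come, the transition state is early. The bonds to read there are C2-C9 and O3-C4. At 27% of the stretch of the path in which the bonds change the electronic energy at B3LYP-D3(BJ)/def2-SVP in the gas phase is 20.0 kcal/mol above the complex of the two partners, with C2-C9 at 2.06 Å (bond order 0.42), O3-C4 at 2.52 Å (0.18).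

How high is the barrier? For the climb the calculation gives a 20.0 kcal/mol barrier in electronic energy above the complex of the two partners at B3LYP-D3(BJ)/def2-SVP in the gas phase. Beside it stands a 27.3 kcal/mol barrier in electronic energy above the complex of the two partners at ωB97M-V/def2-TZVP//B3LYP-D3(BJ)/def2-SVP in the gas phase. The path runs in one stage.

Do C2-C9 and O3-C4 change together or one after the other? Along the path O3-C4 lags behind C2-C9. Each new bond can be placed on the same stretch of the path. C2-C9 is half changed at 31% of the stretch of the path in which the bonds change, and O3-C4 is half changed at 65% of that stretch.

The same two bonds, C2-C9 and O3-C4, are read once more beyond the transition state. At 97% of the stretch of the path in which the bonds change the electronic energy at B3LYP-D3(BJ)/def2-SVP in the gas phase is 33.2 kcal/mol below the complex of the two partners, with C2-C9 at 1.53 Å (bond order 0.99), O3-C4 at 1.49 Å (0.94). At 97% of that stretch the path is not yet at its end: the energy there lies 20.5 kcal/mol above the minimum at the product end of the path. The whole step carries a -53.7 kcal/mol reaction energy in electronic energy between the minima at the two ends of the path at B3LYP-D3(BJ)/def2-SVP in the gas phase. A basis as small as def2-SVP describes oxidised sulfur poorly. On the same geometries the more reliable ωB97M-V/def2-TZVP gives this step a reaction energy of -45.2 kcal/mol.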